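`COC(=O)[C:1](C)=[N+:8]=[N-:3].C1COC([C:4]#[CH:7])O1`

Five atoms carry the bond changes, and at the saddle point they form a ring of C1, N8, N3, C4 and C7, in the reaction `COC(=O)[C:1](C)=[N+:8]=[N-:3].C1COC([C:4]#[CH:7])O1>>COC(=O)[C@@:1]1(C)[N:8]=[N:3][C:4](C2OCCO2)=[CH:7]1`. As drawn, from left to right, this step is a 1,3-dipolar cycloaddition of a diazo compound to an alkyne. In the diazo compound, C1 bears the ester group and a methyl group and is bonded to N8, and N3 is the terminal nitrogen. In the alkyne, C4 bears the ring with two oxygen atoms, and C7 is the terminal carbon with its hydrogen. Two bonds form: C1-C7 and N3-C4. C1-N8 drops to a single bond, and C7-C4, a triple bond in the alkyne, is drawn as a double bond in the product. The transition state is s-trans: the non-reacting carbonyl group on C1 has its oxygen on the side of its bond to C1 away from the double bond C1-N8.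

The saddle point and the minima on both sides were optimised at B3LYP-D3(BJ)/def2-SVP, and every other level here is a single point on those structures. How high is the barrier at the level of the structures themselves, and how large is the reaction energy there? What does each of the other levels give for this saddle point, and by how much does each differ from the reference? Energies are given in electronic energy at B3LYP-D3(BJ)/def2-SVP in the gas phase and a barrier is counted from the complex of the two partners, unless something else is named. For this saddle point the calculation has a 20.2 kcal/mol barrier in electronic energy above the complex of the two partners at B3LYP-D3(BJ)/def2-SVP in the gas phase. The path as a whole has a reaction energy that comes to -41.0 kcal/mol in electronic energy between the minima at the two ends of the path at B3LYP-D3(BJ)/def2-SVP in the gas phase.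

The series opens with a 21.2 kcal/mol barrier in electronic energy above the complex of the two partners at M06-2X/6-31G(d)//B3LYP-D3(BJ)/def2-SVP in the gas phase. Its figure for the whole step is a reaction energy that comes to -47.4 kcal/mol in electronic energy between the minima at the two ends of the path at M06-2X/6-31G(d)//B3LYP-D3(BJ)/def2-SVP in the gas phase. What does the number become when only the basis set differs? The next single point has a 21.7 kcal/mol barrier in electronic energy above the complex of the two partners at M06-2X/6-311+G(d,p)//B3LYP-D3(BJ)/def2-SVP in the gas phase. For the whole step it has a reaction energy that comes to -42.9 kcal/mol in electronic energy between the minima at the two ends of the path at M06-2X/6-311+G(d,p)//B3LYP-D3(BJ)/def2-SVP in the gas phase. With B3LYP-D3(BJ)/def2-SVP as the reference, M06-2X/6-311+G(d,p)//B3LYP-D3(BJ)/def2-SVP gives a barrier, counted from the complex of the two partners, that is 1.5 kcal/mol higher, in electronic energy in the gas phase.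

Another functional comes next, and the step shows an 18.5 kcal/mol barrier in electronic energy above the complex of the two partners at PBE0-D3(BJ)/def2-SVP//B3LYP-D3(BJ)/def2-SVP in the gas phase. The whole step stands at a reaction energy that comes to -50.2 kcal/mol in electronic energy between the minima at the two ends of the path at PBE0-D3(BJ)/def2-SVP//B3LYP-D3(BJ)/def2-SVP in the gas phase. With B3LYP-D3(BJ)/def2-SVP as the reference, PBE0-D3(BJ)/def2-SVP//B3LYP-D3(BJ)/def2-SVP gives a barrier, counted from the complex of the two partners, that is 1.7 kcal/mol lower, in electronic energy in the gas phase. The same functional name returns with another basis set, and this single point yields an 18.2 kcal/mol barrier in electronic energy above the complex of the two partners at PBE0-D3(BJ)/def2-TZVP//B3LYP-D3(BJ)/def2-SVP in the gas phase. Its figure for the whole step is a reaction energy that comes to -47.9 kcal/mol in electronic energy between the minima at the two ends of the path at PBE0-D3(BJ)/def2-TZVP//B3LYP-D3(BJ)/def2-SVP in the gas phase. With B3LYP-D3(BJ)/def2-SVP as the reference, PBE0-D3(BJ)/def2-TZVP//B3LYP-D3(BJ)/def2-SVP gives a barrier, counted from the complex of the two partners, that is 2.0 kcal/mol lower, in electronic energy in the gas phase.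

The series closes with a last functional, and the step here shows a 22.4 kcal/mol barrier in electronic energy above the complex of the two partners at ωB97X-D/def2-SVP//B3LYP-D3(BJ)/def2-SVP in the gas phase. The whole step stands at a reaction energy that comes to -48.1 kcal/mol in electronic energy between the minima at the two ends of the path at ωB97X-D/def2-SVP//B3LYP-D3(BJ)/def2-SVP in the gas phase. With B3LYP-D3(BJ)/def2-SVP as the reference, ωB97X-D/def2-SVP//B3LYP-D3(BJ)/def2-SVP gives a barrier, counted from the complex of the two partners, that is 2.2 kcal/mol higher, in electronic energy in the gas phase.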